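`FC(F)(F)[C:4]#[CH:6].C[B:8](Cl)[Cl:1]>>C[B:8](Cl)/[CH:6]=[C:4](/C(F)(F)F)[Cl:1]`

`CC(C)[C:4]#[CH:6].C[B:8](Cl)[Cl:1]>>CC(C)/[C:4](=[CH:6]/[B:8](C)Cl)[Cl:1]`

Taken from left to right as drawn, each of the two reactions is a haloboration of an alkyne, boron and the halogen adding to one side over four centres.

Both reactions share one boron partner and one set of bond changes. On the left-hand side of each stand two molecules: an alkyne with C6 at its end and C4 as its inner carbon, and a boron compound whose boron atom B8 carries a methyl group and two chlorine atoms, one of them Cl1. On the right-hand side of each stands one molecule, with B8 on C6 and Cl1 on C4. Two bonds are new there, C6-B8 and C4-Cl1, and B8-Cl1 is gone. The C6-C4 link, a triple bond on the left-hand side, is a double bond on the right-hand side. The one group that is changed is the substituent on C4: a trifluoromethyl group in the trifluoromethyl member, an isopropyl group in the isopropyl member. On both sides of each reaction this group sits on C4, directly on an atom whose bonds change. On the right-hand side it shares C4 with Cl1. From C4, C6 lies one bond away and B8 two bonds away.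

For both members the reaction energy is taken between the separate, relaxed molecules of the two sides, right-hand side less left-hand side; what is compared throughout is the electronic reaction energy at B3LYP-D3(BJ)/def2-SVP; reaction energies are ranked with their signs, the more negative being the lower, and not ranked at 1.0 kcal/mol or less apart; the structures of reactants and products were optimised once, in the gas phase, and both media use them.

In the gas phase the reaction energy of the trifluoromethyl member is -23.3 kcal/mol and that of the isopropyl member -21.9 kcal/mol; the two differ by 1.4 kcal/mol, with the trifluoromethyl member the lower.

In a conductor-like polarizable continuum model of toluene the trifluoromethyl member shows a reaction energy of -22.2 kcal/mol, the isopropyl member one of -20.8 kcal/mol, so that the trifluoromethyl member lies 1.4 kcal/mol lower.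

Run the isopropyl member's reaction forwards and the trifluoromethyl member's backwards, on paper: the energy of that exchange is the isopropyl member's reaction energy less the trifluoromethyl member's.

On going from the gas phase to the conductor-like model of toluene the reaction energy of the trifluoromethyl member shifts by +1.1 kcal/mol, the one of the isopropyl member by +1.1 kcal/mol; the difference is +1.4 kcal/mol both times: unchanged to the tenth.

For 52 counted pairs from 61 reactions of the class, 0.2 kcal/mol is the median size of a difference's change, 0.6 kcal/mol that of a reaction energy's shift; in eight pairs out of ten the change is 0.2 kcal/mol or less; ranking is possible in the gas phase for 28 pairs: in the conductor-like model of toluene the ranking comes out the same in 26, opposite in none, too close to call in 2; this pair is one of the pairs counted for the class.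

On a further pair from this class, take the difference in the conductor-like model of toluene to be its value in the gas phase: within 0.2 kcal/mol of that value eight times out of ten; the ranking is kept in 26 of 28 ranked pairs; single reaction energies are shifted at least twice as much, 0.6 kcal/mol against 0.2 kcal/mol in the median; the accuracy of the continuum model is not what these counts test.

In this pair the difference is the same to the tenth at both settings, within the rule's 0.2 kcal/mol; the ranking is the same both times: the trifluoromethyl member lies lower in the gas phase and in the conductor-like model of toluene.

How often such an estimate holds was counted on some computed cases of the class; for further cases it may hold less often.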